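In the alkene `C[C:3](C)=[CH:4]CC#N`, C3 carries two methyl groups and C4 carries a hydrogen and a cyanomethyl group. The alkene `C[C:3](C)=[CH:4]c1ccc(Br)cc1` has the same C3 and a 4-bromophenyl group on C4. Each meets `[CH:1]#[N+:5][S-:2]`, in which N5 stands between the carbon C1 and the sulfur S2. The cyanomethyl member is drawn as `[CH:1]#[N+:5][S-:2].C[C:3](C)=[CH:4]CC#N>>C[C:3]1(C)[CH:1]=[N:5][S:2][C@@H:4]1CC#N`. In the same step C1-C3 and S2-C4 form, and C3-C4 drops to a single bond, while C1-N5 is drawn triple on the left and double on the right. The drawn product `C[C:3]1(C)[CH:1]=[N:5][S:2][C@@H:4]1CC#N` has a five-membered ring. The group that varies sits on C4, an atom that gains a bond. In the cyanomethyl member a saturated carbon stands between C4 and the cyano group, and in the 4-bromophenyl member a ring carbon is bonded directly to C4.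

The forecaster reasoned that a group on C4 able to delocalize charge or spin building up there should lower the barrier. The forecaster expected the directly conjugated 4-bromophenyl ring to stabilize whatever accumulated at C4. It also expected that ring to narrow the orbital gap to the dipole. The cyanomethyl group should offer no such help, since a saturated carbon would insulate it from the alkene. The forecaster thought that conjugation would also stabilize the aryl alkene in the reactant, but it judged that stabilization of the transition state would outweigh this. The forecaster concluded that the 4-bromophenyl member would have the lower barrier, and it guessed a definite size for the gap.

Energies are given in electronic energy at ωB97M-V/def2-TZVP//B3LYP-D3(BJ)/def2-SVP in the gas phase, unless something else is named, and a barrier is counted from the separated molecules. On the order of the two members, the blind forecast that the 4-bromophenyl member would have the lower barrier does not hold: the barrier in electronic energy above the separated molecules at ωB97M-V/def2-TZVP//B3LYP-D3(BJ)/def2-SVP in the gas phase for the cyanomethyl member, 10.6 kcal/mol, is lower than that for the 4-bromophenyl member, 12.0 kcal/mol. The blind forecast of 2.0 kcal/mol for the gap by which the 4-bromophenyl member would lie below the other, both barriers taken in electronic energy above the separated molecules at ωB97M-V/def2-TZVP//B3LYP-D3(BJ)/def2-SVP in the gas phase, came out 3.4 kcal/mol too large. From one member to the other, the barrier in electronic energy above the separated molecules at ωB97M-V/def2-TZVP//B3LYP-D3(BJ)/def2-SVP in the gas phase of the 4-bromophenyl member lies 1.4 kcal/mol above that of the cyanomethyl member.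

Turning to the two transition states, the bond orders are of Wiberg's kind, in the IAO basis and the charges are IAO charges, at B3LYP-D3(BJ)/def2-SVP. The transition state is early in both members. The varied group stands on C4, and the questions start there, at S2-C4 and its partner C1-C3. The two members are about the same in the mean share of their change in bond order that the two forming bonds have made, the charge on C1, the charge on S2, the charge on C3 and the charge on C4, all at the transition state. How evenly the two forming bonds change is a separate matter: the synchronicity at the transition state of the 4-bromophenyl member, 0.82, is smaller than that at the transition state of the cyanomethyl member, 0.91. At the end of the step, the reaction energy in electronic energy between the separate, relaxed molecules of the two sides at ωB97M-V/def2-TZVP//B3LYP-D3(BJ)/def2-SVP in the gas phase for the cyanomethyl member, -52.1 kcal/mol, and that for the 4-bromophenyl member, -51.2 kcal/mol, are about the same. Set side by side once more, the barrier in electronic energy above the separated molecules at B3LYP-D3(BJ)/def2-SVP in the gas phase for the cyanomethyl member, 5.8 kcal/mol, and that for the 4-bromophenyl member, 6.1 kcal/mol, are about the same.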